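What happens in the step `[H]/[N:4]=[N+:2](/[C:5](N)=O)[CH2-:7]>>[H]/[N:4]=[N:2]\[CH2:7][C:5](N)=O`, and where does its barrier stand among steps of its kind?

In the reactant, N2 carries a formal positive charge and three neighbours: N4 by a double bond, the amide carbon C5, and the methylene end C7, which carries a formal negative charge. C5 bears the carbonyl oxygen and an amino group, and N4 bears one hydrogen. A carbon-carbon bond forms and a carbon-nitrogen bond breaks: this step and the other members of its class, steps that start from one molecule, taken from a public data set and computed anew, share this pattern of bonds. Membership goes by the changing bonds and by which of them share an atom, not by what else the molecule bears; the largest member has 10 non-hydrogen atoms.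

The reactant is a single open-chain molecule whose two charged atoms are directly bonded, with C5 standing on the positive one, one bond away from the negative one, C7. C5 is the atom that changes partners: C7-C5 forms and C5-N2 breaks, and the amide group passes from N2 to C7 in the same step. N4 takes part in neither the bond that forms nor the bond that breaks; it stands on N2 as a neighbour of the reacting atoms. At the saddle point, three of the four labelled atoms, C5, C7 and N2, form a ring, and N4 lies outside it. New in the product is the C7-C5 bond: C7 is now a methylene group between N2 and the amide carbon, N2 bears N4 and C7 alone, and neither formal charge remains.

On geometries from B3LYP-D3(BJ)/def2-SVP throughout: electronic energies in the gas phase, with barriers from the minimum at the reactant end of the path. 37.1 kcal/mol at M06-2X/def2-TZVP, 36.8 kcal/mol at ωB97M-V/def2-TZVP: this step's barrier moves by -0.3 kcal/mol between the two. The class's own record, 155 steps computed alike: a median move of -0.4 kcal/mol, eight of ten from -1.3 kcal/mol to +1.2 kcal/mol: this step lies inside that span. The class's median move, -0.4 kcal/mol, is small: what counts on a next step of this class computed alike is the allowance: the barrier at M06-2X/def2-TZVP with the median added came within 1.6 kcal/mol of the barrier at ωB97M-V/def2-TZVP in eight of ten or more of these steps. If nothing is added, this step's barrier at M06-2X/def2-TZVP is 0.3 kcal/mol off the one at ωB97M-V/def2-TZVP; the class's median added gives a sum of 36.7 kcal/mol, 0.1 kcal/mol away: within the allowance. This step is itself among the 155 steps counted.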